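`C=C[C:8]#[N+:1][O-:4].COC(=O)[C:7]#[C:6]C(F)(F)F`

Five atoms make up the ring in which the bonds change at the saddle point: C8, N1 and O4 of `C=C[C:8]#[N+:1][O-:4]`, and C7 and C6 of `COC(=O)[C:7]#[C:6]C(F)(F)F`. C8 carries a vinyl group and is drawn with a triple bond to N1, which bears the formal positive charge; O4 bears the negative one. In the alkyne, C7 carries the methyl ester group and C6 the trifluoromethyl group.

Which bonds must change to reach `C=C[c:8]1[n:1][o:4][c:6](C(F)(F)F)[c:7]1C(=O)OC`? Two new bonds appear: C8-C7 forms, and O4-C6 forms. The ester group thus ends up next to the vinyl-bearing carbon, and the trifluoromethyl group next to the ring oxygen.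

How high is the saddle point of this ring closure? An energy needs a convention, and what follows is electronic energy at B3LYP-D3(BJ)/def2-SVP in the gas phase wherever nothing else is named, with each barrier counted from the separated molecules. The saddle point and the minima on both sides were optimised at that level, and the result there is a 6.2 kcal/mol barrier in electronic energy above the separated molecules at B3LYP-D3(BJ)/def2-SVP in the gas phase. For the step as a whole, the same optimised structures yield a reaction energy of -85.5 kcal/mol in electronic energy between the separate, relaxed molecules of the two sides at B3LYP-D3(BJ)/def2-SVP in the gas phase.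

What part does the dispersion term play in this number? With the term left out, a single point on each structure gives a 12.9 kcal/mol barrier in electronic energy above the separated molecules at B3LYP/def2-SVP//B3LYP-D3(BJ)/def2-SVP in the gas phase. Stated as a difference, at B3LYP-D3(BJ)/def2-SVP, in electronic energy, the D3(BJ) dispersion term lowers the barrier, counted from the separated molecules, by 6.7 kcal/mol.

What do the two M06-2X levels give on the same structures? With the Pople-type basis set the calculation finds an 8.5 kcal/mol barrier in electronic energy above the separated molecules at M06-2X/6-31G(d)//B3LYP-D3(BJ)/def2-SVP in the gas phase, beside a reaction energy of -93.9 kcal/mol in electronic energy between the separate, relaxed molecules of the two sides at M06-2X/6-31G(d)//B3LYP-D3(BJ)/def2-SVP in the gas phase. Against the level of the geometry, in electronic energy in the gas phase, the change from B3LYP-D3(BJ)/def2-SVP to M06-2X/6-31G(d)//B3LYP-D3(BJ)/def2-SVP raises the barrier, counted from the separated molecules, by 2.3 kcal/mol. The triple-zeta basis set comes next, with a 12.6 kcal/mol barrier in electronic energy above the separated molecules at M06-2X/def2-TZVP//B3LYP-D3(BJ)/def2-SVP in the gas phase. Here in electronic energy in the gas phase, the change from B3LYP-D3(BJ)/def2-SVP to M06-2X/def2-TZVP//B3LYP-D3(BJ)/def2-SVP raises the barrier, counted from the separated molecules, by 6.5 kcal/mol.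

And the two range-separated levels? One of them puts the saddle point at an 11.6 kcal/mol barrier in electronic energy above the separated molecules at ωB97X-D/6-311+G(d,p)//B3LYP-D3(BJ)/def2-SVP in the gas phase, and in electronic energy in the gas phase, the change from B3LYP-D3(BJ)/def2-SVP to ωB97X-D/6-311+G(d,p)//B3LYP-D3(BJ)/def2-SVP raises the barrier, counted from the separated molecules, by 5.4 kcal/mol. The other yields a 13.2 kcal/mol barrier in electronic energy above the separated molecules at ωB97X-D/def2-TZVP//B3LYP-D3(BJ)/def2-SVP in the gas phase. For this level, in electronic energy in the gas phase, the change from B3LYP-D3(BJ)/def2-SVP to ωB97X-D/def2-TZVP//B3LYP-D3(BJ)/def2-SVP raises the barrier, counted from the separated molecules, by 7.0 kcal/mol. Outside that comparison, for steps of this kind the more reliable ωB97M-V/def2-TZVP puts the reaction energy about 4 kcal/mol higher than M06-2X/6-31G(d) does, which would make it about -90 kcal/mol for this step.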